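`COC(=O)C[N+:3](=[CH2:4])[O-:9].C/[CH:7]=[CH:1]/C=O`

Student: When this nitrone adds to the enal, what does the trip from the two molecules to the ring look like, bond by bond?

Start with the bonds. C4-C7 forms and O9-C1 forms. Those are the two new links, and nothing breaks outright. Write the reaction out with its labels and you can trace it: `COC(=O)C[N+:3](=[CH2:4])[O-:9].C/[CH:7]=[CH:1]/C=O>>COC(=O)C[N:3]1[CH2:4][C@@H:7](C)[C@H:1](C=O)[O:9]1`. In the nitrone `COC(=O)C[N+:3](=[CH2:4])[O-:9]`, N3 carries a formal positive charge, is doubly bonded to the methylene carbon C4 and singly bonded to O9, which carries the formal negative charge. N3 also holds the methylene group that leads to the methyl ester. In the enal `C/[CH:7]=[CH:1]/C=O`, C7 bears the methyl group and C1 bears the aldehyde group, and a double bond joins the two.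

Now look at the product, `COC(=O)C[N:3]1[CH2:4][C@@H:7](C)[C@H:1](C=O)[O:9]1`. C4-N3 drops to a single bond, and C7-C1 drops to a single bond as well. The formal charges on N3 and O9 are gone. Follow the atoms round: O9, N3, C4, C7, C1 and back to O9, so the product holds a five-membered ring. The reacting atoms at the transition state form a ring of five atoms too, and the calculated arrangement is the exo one, with the enal s-cis.

That leaves the questions which the drawings cannot settle. How high is the climb? Where on the path does the top lie? Do the two new bonds close side by side, or one after the other?

Two conventions are needed to read what comes next. On bonding, by bond order is meant the Wiberg bond order in the IAO basis, by charge the IAO charge. On energies, what follows is electronic energy at B3LYP-D3(BJ)/def2-SVP in the gas phase wherever nothing else is named, with each barrier counted from the complex of the two partners.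

Begin at the reactant end and look at the two gaps that have to close, the one between the carbons C4 and C7 and the one between O9 and C1. In the computed path, at 1% of the stretch of the path in which the bonds change the electronic energy at B3LYP-D3(BJ)/def2-SVP in the gas phase is 3.0 kcal/mol above the complex of the two partners, with C4-C7 at 2.64 Å (bond order 0.08), O9-C1 at 2.63 Å (0.05).

Next, look for the top. According to the calculation, the transition state comes at 41% of the stretch of the path in which the bonds change. The climb to it comes out as a barrier in electronic energy above the complex of the two partners at B3LYP-D3(BJ)/def2-SVP in the gas phase that comes to 11.1 kcal/mol. On the same geometry, the second method yields a barrier in electronic energy above the complex of the two partners at ωB97M-V/def2-TZVP//B3LYP-D3(BJ)/def2-SVP in the gas phase that comes to 15.1 kcal/mol.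

What do the two gaps look like at that top? There, at 41% of the stretch of the path in which the bonds change the electronic energy at B3LYP-D3(BJ)/def2-SVP in the gas phase is 11.1 kcal/mol above the complex of the two partners, with C4-C7 at 1.99 Å (bond order 0.49), O9-C1 at 2.35 Å (0.25).

Then comes your question about the sequence of the two new bonds. As for that, along the path O9-C1 lags behind C4-C7. Each bond has its own midpoint on the path: C4-C7 reaches half of its change at 41% of the stretch of the path in which the bonds change, and O9-C1 reaches half of its change at 66% of that stretch. Is there a pause between them, some resting place on the way? On this, along the path the bonds change in one stage.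

Finally, go to the product end and look once again at the same two distances, now as members of the ring, and at where the energy stands against the starting complex. Here at 99% of the stretch of the path in which the bonds change the electronic energy at B3LYP-D3(BJ)/def2-SVP in the gas phase is 10.6 kcal/mol below the complex of the two partners, with C4-C7 at 1.56 Å (bond order 0.95), O9-C1 at 1.57 Å (0.86).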